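`CC(C)[C:8]#[N+:6][O-:9].C/[CH:1]=[CH:4]/C=O`

Take the ring of atoms in which the bonds change: at the saddle point of this step it holds five atoms, C8, N6, O9, C4 and C1. The reaction as drawn is `CC(C)[C:8]#[N+:6][O-:9].C/[CH:1]=[CH:4]/C=O>>CC(C)[C:8]1=[N:6][O:9][C@@H:4](C=O)[C@@H:1]1C`. What do you have to start with? One partner is the nitrile oxide `CC(C)[C:8]#[N+:6][O-:9]`. Its C8 carries an isopropyl group and a triple bond to N6; N6 carries the formal positive charge, and O9, bonded to N6, carries the formal negative charge. The other partner is the aldehyde `C/[CH:1]=[CH:4]/C=O`. Its carbon-carbon double bond joins C1, which bears the methyl group, to C4, which bears the formyl group, and these two groups stand trans across it as drawn.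

Where can the partners join? The chain C8, N6, O9 has two ends, C8 and O9, and the double bond has two carbons, C1 and C4. Which end meets which carbon? Read the product, `CC(C)[C:8]1=[N:6][O:9][C@@H:4](C=O)[C@@H:1]1C`: C8 is bonded to C1, the carbon with the methyl group, and O9 is bonded to C4, the carbon with the formyl group. So two bonds form, C8-C1 and O9-C4, and a ring closes. What happens to the old bonds? C8-N6 drops to a double bond, and C1-C4 drops to a single bond. N6-O9 is drawn as a single bond on both sides, and the product is drawn without formal charges. The isopropyl group stays on C8, and the formyl group keeps its carbon-oxygen double bond. C1 and C4 each end up with four different neighbours, and the product is drawn with both as stereocentres. In the transition state of this one step, the formyl group's carbonyl is turned s-cis to the reacting C1-C4 double bond. How high is its barrier?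

No structure was relaxed in a solvent: each number there rests on single points at the gas-phase geometries and is set against the gas phase; energies are electronic, at B3LYP-D3(BJ)/def2-SVP, the barrier counted from the complex of the two partners; 0.5 kcal/mol or less counts as about the same. The calculation gives this step a barrier of 13.6 kcal/mol in the gas phase. For acetonitrile, the conductor-like model raises the barrier by 0.1 kcal/mol; SMD raises it by 0.3 kcal/mol: both count as about the same as in the gas phase. For toluene, the conductor-like model raises the barrier by 0.1 kcal/mol; SMD raises it by 0.6 kcal/mol: the first counts as about the same as in the gas phase. In the conductor-like model the barrier comes out about the same in acetonitrile and in toluene: 0.0 kcal/mol apart. Charges are IAO charges. The labelled atoms are C8, N6 and O9 of the nitrile oxide and C1 and C4 of the aldehyde; at them C8-C1 and O9-C4 form, C8-N6 drops to a double bond and C1-C4 drops to a single bond, while N6-O9 is drawn as a single bond on both sides. At the transition state the labelled atoms bear 0.13 e less charge, signs aside, than at the reactant end of the path. Of every 100 steps computed alike whose labelled atoms bear over 0.10 e less charge, signs aside, at the transition state, acetonitrile in the conductor-like model lowers the barrier in 31, leaves it about the same in 37 and raises it in 32: this step is one of the 37 with about the same barrier; in SMD acetonitrile leaves this step's barrier about the same.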